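Read the drawing first and take nothing else on trust: `O=[c:8]1[o:3][n:5][c:6](-[c:9]2ccc(-c3ccco3)nc2)[o:1]1>>O=[C:8]=[O:3].c1coc(-c2cc[c:9]([N:5]=[C:6]=[O:1])cn2)c1`. The reactant `O=[c:8]1[o:3][n:5][c:6](-[c:9]2ccc(-c3ccco3)nc2)[o:1]1` holds a five-membered ring. C8 carries a carbonyl oxygen outside that ring and sits between O3 and O1. N5 is bonded to O3 and to C6, and C6 carries a pyridine ring through C9. That pyridine ring bears a furan ring. The step drawn here, read from left to right, is a loss of carbon dioxide from a dioxazolone to an isocyanate (the Lossen type). The right side has the pyridine ring on N5, so C9-N5 forms and C9-C6 breaks. Carbon dioxide keeps C8 and O3 and parts from O1 and N5, so C8-O1 and N5-O3 break.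

The forecaster reasoned that N5-O3 would be the weakest link. It expected that stretching this bond while C8-O1 loosened would carry the molecule over the barrier. The forecaster argued that the pyridine ring could bridge C6 and N5, so C9-C6 and C9-N5 should change together. It expected one early transition state dominated by ring opening. The aryl shift would finish afterward as a second stage. The forecaster guessed the height of the barrier from other dioxazolone fragmentations, and it judged that the migration would relieve some nitrene destabilization.

Now the path itself, from the reactant end. Throughout, by bond order is meant the Wiberg bond order in the IAO basis. Barriers are counted from the minimum at the reactant end of the path; unless something else is named they are given in electronic energy, in the gas phase, at B3LYP-D3(BJ)/def2-SVP.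

Where does the transition state lie? The transition state comes at 35% of the stretch of the path in which the bonds change. The blind forecast that the transition state would be early does not hold: the four forming and breaking bonds have made 45% of their change in bond order at the transition state, on average: by that measure (under 40% early, over 60% late) it is central; where it lies on the way, in per cent of the stretch, is another measure.

How high is that climb? The calculation gives a barrier of 44.5 kcal/mol in electronic energy above the minimum at the reactant end of the path at ωB97M-V/def2-TZVP//B3LYP-D3(BJ)/def2-SVP in the gas phase. Beside it stands a barrier of 41.4 kcal/mol in electronic energy above the minimum at the reactant end of the path at B3LYP-D3(BJ)/def2-SVP in the gas phase. The blind forecast of 31.0 kcal/mol for the barrier in electronic energy above the minimum at the reactant end of the path at B3LYP-D3(BJ)/def2-SVP in the gas phase lies 10.4 kcal/mol under the calculated value.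

Do the four bonds move as one, or does N5-O3 go its own way ahead of C9-N5? Along the path C9-N5 lags behind N5-O3. And what of C8-O1 against C9-C6? Along the path C9-C6 lags behind C8-O1. Concerning the pair C9-C6 and C9-N5, the blind forecast that the two bonds would change together along the path is left without a verdict here.

What is left of N5-O3 and C8-O1 beyond the saddle point? 49% into the stretch of the path in which the bonds change, the electronic energy at B3LYP-D3(BJ)/def2-SVP in the gas phase stands at 35.5 kcal/mol above the minimum at the reactant end of the path; C9-N5 is 1.95 Å long (bond order 0.38), C9-C6 is 1.56 Å long (0.73), N5-O3 is 2.18 Å long (0.10), C8-O1 is 2.27 Å long (0.09).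

And does C9-C6 still hold anything once C9-N5 is in place? 97% into that stretch the energy stands at -14.8 kcal/mol; C9-N5 is 1.44 Å long (bond order 0.93), C9-C6 is 2.03 Å long (0.09), N5-O3 is 2.72 Å long (0.00), C8-O1 is 2.56 Å long (0.01).

The point at 97% of that stretch is not the path's end: its energy stands 30.9 kcal/mol above the minimum at the product end of the path. The step has a reaction energy in electronic energy between the minima at the two ends of the path at B3LYP-D3(BJ)/def2-SVP in the gas phase that comes to -45.7 kcal/mol.

How many stages does the path have? The blind forecast that the path would run in two stages does not hold: the path has a single stage.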